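`CO[C:6]([O:3][C@H:4](C(F)(F)F)[CH:2]=[CH2:9])=[CH2:7]`

What does exchanging one group on C4 do to this rearrangement, at its barrier and at the bonds that change? The two reactions are `CO[C:6]([O:3][C@H:4](C(F)(F)F)[CH:2]=[CH2:9])=[CH2:7]>>CO[C:6](=[O:3])[CH2:7][CH2:9]/[CH:2]=[CH:4]/C(F)(F)F` and `CO[C:6]([O:3][C@H:4](C#N)[CH:2]=[CH2:9])=[CH2:7]>>CO[C:6](=[O:3])[CH2:7][CH2:9]/[CH:2]=[CH:4]/C#N`. The drawings already settle a good deal. In each, C7-C9 forms and O3-C4 breaks, C6-O3 and C4-C2 rise to double bonds, and C7-C6 and C2-C9 drop to single bonds. The reacting atoms form a ring of six atoms, a boat at the transition state. One member carries a trifluoromethyl group on C4, the other a cyano group, and nothing else differs. The group therefore stands directly on an atom that loses a bond in the step.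

Three things have to be known. Does the exchange move the barrier, and by how much? How far has each bond come at the transition state? Where does the step end?

Unless something else is named, an energy here is an electronic energy at ωB97M-V/def2-TZVP on geometries from B3LYP-D3(BJ)/def2-SVP in the gas phase, and a barrier is counted from the reactant at its lowest located minimum. In the calculation, from the trifluoromethyl member to the cyano member the barrier in electronic energy above the reactant at its lowest located minimum at ωB97M-V/def2-TZVP//B3LYP-D3(BJ)/def2-SVP in the gas phase goes down by 2.7 kcal/mol, from 27.1 kcal/mol to 24.4 kcal/mol. What has to be known next is how each transition state is built. Charges are IAO charges and bond orders are Wiberg bond orders in the IAO basis, at B3LYP-D3(BJ)/def2-SVP.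

The group sits on C4, and O3-C4 is the bond that breaks there. Does that bond differ between the members, or does the charge on the reacting atoms? The two members are about the same in the share of its change in bond order that O3-C4 has made, the charge on C7, the charge on O3, the charge on C4 and the charge on C9, all at the transition state.

Next comes the bond that forms, C7-C9. How far has it come in each member? The share of its change in bond order that C7-C9 has made at the transition state of the trifluoromethyl member, 25%, is larger than that at the transition state of the cyano member, 18%. Within each member, which of the two bonds has gone further? At the transition state of the trifluoromethyl member, C7-C9 is less advanced than O3-C4, and at the transition state of the cyano member, C7-C9 is less advanced than O3-C4. And where does the saddle point stand on the path? The transition state is early in both members.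

Now the far end of the step, the two products. The reaction energy in electronic energy between the separate, relaxed molecules of the two sides at ωB97M-V/def2-TZVP//B3LYP-D3(BJ)/def2-SVP in the gas phase for the trifluoromethyl member, -38.7 kcal/mol, is higher than that for the cyano member, -43.0 kcal/mol.

A careful reader still has to ask whether the barrier difference hangs on the method used for the energies. The barrier in electronic energy above the reactant at its lowest located minimum at B3LYP-D3(BJ)/def2-SVP in the gas phase for the trifluoromethyl member, 20.7 kcal/mol, is higher than that for the cyano member, 17.5 kcal/mol.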